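`Cl[C:6]1=[CH:4]CC[CH:5]=[CH:1]1.C[C:8]#[C:2]C=O`

I start with the bonds: C4-C8 and C5-C2 have to be made in `Cl[C:6]1=[CH:4]CC[CH:5]=[CH:1]1.C[C:8]#[C:2]C=O>>C[C:8]1=[C:2](C=O)[C@H:5]2CC[C@@H:4]1[C:6](Cl)=[CH:1]2`. Now I read the ring of `Cl[C:6]1=[CH:4]CC[CH:5]=[CH:1]1` atom by atom. It holds six carbons. C6 carries the chlorine and is double-bonded to C4, C1 is double-bonded to C5, and two methylene carbons link C4 to C5. In `C[C:8]#[C:2]C=O`, C8 carries the methyl group, C2 carries the aldehyde group, and C8-C2 is a triple bond. I pair the ends: C4 meets C8, and C5 meets C2. In the product, C6-C1 is a double bond, C4-C6 and C1-C5 are single bonds, and C8-C2 is a double bond. At the saddle point the reacting atoms form a ring of six atoms: C4, C6, C1, C5, C2 and C8. As drawn, from left to right, this step is a Diels-Alder reaction with an alkyne as the dienophile. Turning an acyl group about its bond to the alkyne carbon can give more than one saddle point, and only one of them is given here, so its barrier is not shown to be the lowest; a check of eight reactions of amide, aldehyde, trifluoromethyl ketone and diester alkynes (b3lyp-d3bj with def2-svp, up to five starts each) found two to four, the two lowest about the same in height on six, close on two.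

I hold to one set of geometries. The saddle point and the minima on both sides were optimised at B3LYP-D3(BJ)/def2-SVP in gas phase, and every other level is a single point on those geometries. For the energies, unless something else is named, an energy here is an electronic energy at B3LYP-D3(BJ)/def2-SVP in the gas phase and a barrier is counted from the separated molecules. Two questions are open. What does each other level do to the barrier of this one saddle point? And how high does that barrier stand at each level?

I take the shifts one level at a time. On the first single point, from B3LYP-D3(BJ)/def2-SVP to B3LYP/6-31G(d)//B3LYP-D3(BJ)/def2-SVP the barrier, counted from the separated molecules, rises by 10.1 kcal/mol; both barriers are in electronic energy in the gas phase. I keep that basis set and change the functional. On the second, from B3LYP-D3(BJ)/def2-SVP to M06-2X/6-31G(d)//B3LYP-D3(BJ)/def2-SVP the barrier, counted from the separated molecules, rises by 5.2 kcal/mol; both barriers are in electronic energy in the gas phase. Now a third functional, with a new basis set. Here, from B3LYP-D3(BJ)/def2-SVP to ωB97M-V/def2-TZVP//B3LYP-D3(BJ)/def2-SVP the barrier, counted from the separated molecules, rises by 8.7 kcal/mol; both barriers are in electronic energy in the gas phase. The last two single points share one functional and differ in basis set. With the first of them, from B3LYP-D3(BJ)/def2-SVP to ωB97X-D/6-311+G(d,p)//B3LYP-D3(BJ)/def2-SVP the barrier, counted from the separated molecules, rises by 7.5 kcal/mol; both barriers are in electronic energy in the gas phase. With the second, from B3LYP-D3(BJ)/def2-SVP to ωB97X-D/def2-TZVP//B3LYP-D3(BJ)/def2-SVP the barrier, counted from the separated molecules, rises by 9.1 kcal/mol; both barriers are in electronic energy in the gas phase.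

Now the barriers themselves, in the same order, opened by the geometry's own level. With the saddle point and the minima on both sides kept as optimised at B3LYP-D3(BJ)/def2-SVP, the barrier in electronic energy above the separated molecules in the gas phase comes to 10.7 kcal/mol at B3LYP-D3(BJ)/def2-SVP, 20.8 kcal/mol at B3LYP/6-31G(d), 15.9 kcal/mol at M06-2X/6-31G(d), 19.4 kcal/mol at ωB97M-V/def2-TZVP, 18.2 kcal/mol at ωB97X-D/6-311+G(d,p) and 19.8 kcal/mol at ωB97X-D/def2-TZVP.

The two ends of the path remain, and I go through the levels once more in that order. I start from a -56.7 kcal/mol reaction energy in electronic energy between the separate, relaxed molecules of the two sides at B3LYP-D3(BJ)/def2-SVP in the gas phase. The next two single points bring a -46.5 kcal/mol reaction energy in electronic energy between the separate, relaxed molecules of the two sides at B3LYP/6-31G(d)//B3LYP-D3(BJ)/def2-SVP in the gas phase and a -58.3 kcal/mol reaction energy in electronic energy between the separate, relaxed molecules of the two sides at M06-2X/6-31G(d)//B3LYP-D3(BJ)/def2-SVP in the gas phase. Then come a -55.7 kcal/mol reaction energy in electronic energy between the separate, relaxed molecules of the two sides at ωB97M-V/def2-TZVP//B3LYP-D3(BJ)/def2-SVP in the gas phase and a -56.1 kcal/mol reaction energy in electronic energy between the separate, relaxed molecules of the two sides at ωB97X-D/6-311+G(d,p)//B3LYP-D3(BJ)/def2-SVP in the gas phase. Last comes a -54.3 kcal/mol reaction energy in electronic energy between the separate, relaxed molecules of the two sides at ωB97X-D/def2-TZVP//B3LYP-D3(BJ)/def2-SVP in the gas phase.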